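`CC(=O)O[CH2:3][CH2:6][S@:8](C)=[O:7]`

H3-O7 has to form, and H3-C3 and C6-S8 have to break, in `CC(=O)O[CH2:3][CH2:6][S@:8](C)=[O:7]>>CC(=O)O[CH:3]=[CH2:6].C[S:8][OH:7]`. As drawn, from left to right, this step is a sulfoxide syn elimination.

The reactant, `CC(=O)O[CH2:3][CH2:6][S@:8](C)=[O:7]`, is an acetate ester whose two-carbon chain ends in a methyl sulfoxide. The ester oxygen is bonded to C3, a methylene carbon that carries two hydrogens, one of them H3. C3 is bonded to C6, the other methylene carbon, which carries two hydrogens of its own and is bonded to S8. S8 has three bonded neighbours: C6, the carbon of its methyl group, and O7. It is drawn as a stereocentre with a defined configuration. O7 is bonded to S8 alone and carries no hydrogen in the reactant.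

Read along the chain, C3, C6, S8 and O7 form a connected row of four atoms, and H3 passes from one end of that row to the other. The break at C6-S8 falls in the middle of the row, and it splits the molecule in two. None of the bonds in the acetyl part of the ester or in the methyl group on S8 stands among those that change.

Two molecules come out of the step. In `[CH2:6]=[CH:3]OC(C)=O`, vinyl acetate, C3-C6 rises to a double bond; C3 now bears the ester oxygen and one hydrogen, and C6 bears two hydrogens. In `C[S:8][OH:7]`, methanesulfenic acid, S8 bears the methyl group and O7, each by a single bond, and O7 bears the former H3.

Both barriers are electronic energies in the gas phase, counted from the reactant at its lowest located minimum, on geometries from B3LYP-D3(BJ)/def2-SVP. This step's barrier is 38.0 kcal/mol at M06-2X/def2-TZVP and 39.0 kcal/mol at ωB97M-V/def2-TZVP: it moves by +1.0 kcal/mol. For that change the class's median is +1.6 kcal/mol over 35 steps computed alike; eight of ten lie between +1.1 kcal/mol and +1.9 kcal/mol; this step lies under the lower end of that span. In eight of ten or more of these steps the class's median, added to the barrier at M06-2X/def2-TZVP, gave the barrier at ωB97M-V/def2-TZVP to within 0.5 kcal/mol: on a next step of the class computed alike allow for that much. On this step itself 38.0 kcal/mol with the median added gives 39.6 kcal/mol, 0.6 kcal/mol from the 39.0 kcal/mol at ωB97M-V/def2-TZVP: outside that allowance; taken as it is, the barrier at M06-2X/def2-TZVP misses that at ωB97M-V/def2-TZVP by 1.0 kcal/mol; this step is itself among the 35 steps counted.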